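`COC(=O)C[C:8](CC(=O)OC)=[CH:3][CH2:7][N:5]=[N+:9]=[N-:1]`

Two methylene arms, each ending in a methyl ester group, sit on C8 in the step `COC(=O)C[C:8](CC(=O)OC)=[CH:3][CH2:7][N:5]=[N+:9]=[N-:1]>>COC(=O)C[C:8](CC(=O)OC)([CH:3]=[CH2:7])[N:1]=[N+:9]=[N-:5]`. The two arms are alike as drawn. C8 is joined by a double bond to C3, which carries one hydrogen, and C3 is joined to the methylene carbon C7. C7 bears the azide group through N5, with N9 in the middle of the azide chain and N1 at its free end.

The step drawn here, read from left to right, is a [3,3]-sigmatropic shift of an allylic azide (Winstein rearrangement).

Which bonds change, and between which atoms? The six atoms run in one chain, C8, C3, C7, N5, N9, N1, and the new bond joins the two ends of that chain: N1-C8 forms. At the other side of the azide, N5-C7 breaks. Between these two bonds, C7-C3 rises to a double bond and C3-C8 drops to a single bond.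

What stands at these atoms in the product `[CH2:7]=[CH:3][C:8](CC(=O)OC)(CC(=O)OC)[N:1]=[N+:9]=[N-:5]`? The azide group is bound to C8 through N1, and N5 is its free end. C8 holds the two ester arms, N1 and C3. C3 and C7 make up a vinyl group on C8, with two hydrogens on C7 as its methylene end. The carbon that bears the azide group carries two hydrogens in the reactant and none in the product.

Each barrier stands above the reactant at its lowest located minimum; the structures are the gas-phase ones throughout, and a solvent model is laid on them in single-point calculations; barriers are told in electronic energy, at B3LYP-D3(BJ)/def2-SVP. From the gas phase to a conductor-like polarizable continuum model of toluene this step's barrier goes from 25.1 kcal/mol to 24.5 kcal/mol; that makes a shift of -0.6 kcal/mol. Looking at all 140 counted steps of this class, this change of medium moves the barrier by -0.9 kcal/mol in the median; -1.4 kcal/mol to -0.4 kcal/mol covers eight of ten steps; this step is one of the counted; it lies within that span. If a further step of this class is in question, to get the barrier in the conductor-like model of toluene, take 0.9 kcal/mol off the one in the gas phase; the margin on that is 0.5 kcal/mol, the farthest that the span runs from its median; the margin takes up the spread of the shift: how near a continuum model comes to a real solvent is another matter; the margin of this class is larger than half of its median shift (0.5 kcal/mol against 0.9 kcal/mol): in eight of ten counted steps the barrier shifts the same way, by -1.4 kcal/mol at one end and -0.4 kcal/mol at the other. With this step's own numbers the rule reads 25.1 kcal/mol less 0.9 kcal/mol, or 24.2 kcal/mol, while the conductor-like model of toluene gives 24.5 kcal/mol, so that 0.3 kcal/mol lies between the two, inside the margin; had nothing been taken off, 0.6 kcal/mol would lie between the two.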